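Three bonds are at stake in `CO[Si:1]C.COc1ccccc1[SiH3:5]>>COc1ccccc1[SiH2:5][Si@@H:1](C)OC`: Si1-Si5 forms, Si1-H5 forms, and Si5-H5 breaks. As drawn, from left to right, this step is an insertion of a silylene into the Si-H bond of a hydrosilane. Partner A is `CO[Si:1]C`, which bears Si1, and partner B is `COc1ccccc1[SiH3:5]`, which bears Si5 and H5. I read the atoms off the drawing. Si1 carries a methyl group and a methoxy group, and those two groups are all it bears. Si5 carries three hydrogens, H5 among them, and a benzene ring. The ring carbon next to the one bonded to Si5 bears a methoxy group. So H5 has to leave Si5 and land on Si1, while Si1 and Si5 become joined to each other. I fix my terms now: by bond order is meant the Wiberg bond order in the IAO basis, by charge the IAO charge, at B3LYP-D3(BJ)/def2-SVP.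

I start with the two partners. Which pair of frontier orbitals lies closer? In the calculation, the gap from the HOMO of partner A to the LUMO of partner B at B3LYP-D3(BJ)/def2-SVP, 5.2 eV, is larger than the gap from the HOMO of partner B to the LUMO of partner A at B3LYP-D3(BJ)/def2-SVP, 4.6 eV. Does either partner carry net charge at the saddle point? The structure there has a net charge of 0.00 e on partner A at the transition state and a net charge of 0.00 e on partner B at the transition state. And what does the migrating hydrogen carry? I note -0.12 e on H5 at the reactant end of the path and then -0.10 e on H5 at the transition state.

Next, the geometry of the saddle point. The optimised structure has lengths of 2.42 Å for Si1-Si5 and 1.77 Å for Si1-H5 and 1.70 Å for Si5-H5. I set these beside the ends of the path. The breaking bond starts from an Si5-H5 distance of 1.49 Å at the reactant end of the path. The two new bonds finish with an Si1-Si5 distance of 2.36 Å at the product end of the path and an Si1-H5 distance of 1.50 Å.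

How far has each bond come? I take them one at a time. Si1-Si5 has covered 69% of the way to its product bond order at the transition state. Si1-H5 has covered 56% of the way to its product bond order. Si5-H5 has covered 56% of the way to its product bond order. On average the three forming and breaking bonds stand at 60% of their change in bond order. Where does that place the saddle point between reactants and product? The transition state is late.

What moves as the system crosses it? This is a true saddle point, with a single imaginary frequency of 359i cm-1. Si1-H5 makes up 48% of the stretching of the three forming and breaking bonds in the imaginary mode, and Si5-H5 makes up 40% of the stretching of the three forming and breaking bonds in the imaginary mode.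

Now I turn to the energy. How high is the pass, and where does the step end? Unless something else is named, barriers are counted from the separated molecules and given in free energy (low modes after Grimme, 1 M), in the gas phase, at ωB97M-V/def2-TZVP//B3LYP-D3(BJ)/def2-SVP. The crossing costs a 20.8 kcal/mol barrier at ωB97M-V/def2-TZVP//B3LYP-D3(BJ)/def2-SVP in the gas phase, in free energy (low modes after Grimme, 1 M), above the separated molecules. The step closes with a reaction energy of -26.8 kcal/mol at ωB97M-V/def2-TZVP//B3LYP-D3(BJ)/def2-SVP in the gas phase, in free energy (low modes after Grimme, 1 M), between the separate, relaxed molecules of the two sides.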